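I begin with what the forecaster saw: `c1c2c(C[N:5](CCC[CH2:2][Br:7])Cc3c[nH]c4ccccc34)cccc2ccc1>>[Br-:7].c1c2[nH]cc(C[N+:5]3(Cc4cccc5ccccc45)CCC[CH2:2]3)c2ccc1`. The forecaster reasoned that the lone pair of N5 would attack C2 from the back and expel bromide. I pause and read the drawing for myself. N5 carries three carbon groups: a methylene joined to a naphthalene, a methylene joined to an indole, and a chain of four carbons. That chain ends at C2, and C2 carries Br7. Two bonds change. C2-N5 forms. Br7-C2 breaks. The product holds a five-membered ring with a positive charge on its nitrogen. Bromide is the other product. The left side is neutral, and the right side is two ions. In kind, the step is a displacement of bromide by an amine of the same chain, which closes a ring.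

Now the forecaster's reasoning on the barrier. The forecaster reasoned that an ion pair would be costly in the gas phase. It thought that nothing there would ease the developing charges. That should push the barrier up. Several features should offset that penalty. Bromide should be a good leaving group, and C2 should be an unhindered primary centre. The forecaster thought the tertiary amine fairly nucleophilic. It also reasoned that the two large arylmethyl groups could help carry the growing positive charge. The forecaster concluded with one figure for the barrier. One would expect the carbon-bromine bond to be substantially stretched at the transition state. The forming bond to nitrogen should stand well above its final length there.

I leave those arguments there and turn to the calculation. The neural network potential OrbMol v2 yielded both geometries and energies. I need an energy now, so I fix the convention. The scale is gas-phase electronic energy, from the path's first minimum.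

Barrier next. The climb comes out as a 29.3 kcal/mol barrier. The blind forecast of 22.0 kcal/mol for the barrier ended up 7.3 kcal/mol too low. Next comes a reaction energy of 13.1 kcal/mol from one end of the path to the other, where the products stay together as an ion pair. One starting conformer stands behind the barrier.

Now I ask how far each bond has changed at the saddle point. Bond orders are Wiberg's, taken from GFN2-xTB. I read a bond order of 0.35 for C2-N5 at the saddle beside a bond order of 0.52 for Br7-C2.

Bond lengths are what I want next. I take the carbon-bromine bond. I find Br7-C2 of length 1.95 Å at the start of the path. Then comes Br7-C2 measuring 2.53 Å at the transition state. The forecast of 2.55 Å for Br7-C2 was 0.02 Å too long.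

Now the bond to nitrogen. I take C2-N5 measuring 1.53 Å in the path's last minimum as my reference. Beside it I set C2-N5 measuring 2.03 Å at the transition state. The guess of 2.05 Å for C2-N5 lay 0.02 Å too long. The potential was fitted to ωB97M-V/def2-TZVPD. The uphill reaction energy belongs to the gas phase. A polar solvent stabilises the ammonium and bromide ions, and there such a ring closure runs downhill.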